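`C=[C:3]=[CH:8][C:9](C)(O)[CH:7]=O`

How does the formyl group get from C9 over to C3 in this step, and what does the move cost?

Let us start with the drawing, and take your time over it: `C=[C:3]=[CH:8][C:9](C)(O)[CH:7]=O>>C=[C:3]([CH:7]=O)/[CH:8]=[C:9](/C)O`. On the left, C9 carries a methyl group, a hydroxyl group and the formyl carbon C7, and its fourth bond goes to C8. C8 is double-bonded to C3, and C3 is double-bonded in turn to a methylene end. On the right, C3 carries C7 and the methylene end, C8 is double-bonded to C9, and C9 keeps its methyl and hydroxyl groups. So C3-C7 forms and C9-C7 breaks, while C9-C8 rises to a double bond and C3-C8 drops to a single bond. At the transition state, the reacting atoms C3, C8, C9 and C7 form a ring of four atoms.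

What might one picture from that alone? The forecaster reasoned that the oxygen of the hydroxyl group would push a lone pair into C9 as C9-C7 stretched. The forecaster expected that push to make C9-C7 lengthen ahead of C3-C7. The forecaster pictured a single passage through one transition state, with no intermediate. The forecaster judged that this transition state should come roughly midway along the path, with the breaking partly offset by early bonding to C3. The forecaster argued that a thermal shift of this sort would be costly in itself, and that the hydroxyl assistance and a strong driving force should hold the barrier down.

Now we can turn to the calculation. Unless something else is named, an energy here is an electronic energy at B3LYP-D3(BJ)/def2-SVP in the gas phase, and a barrier is counted from the minimum at the reactant end of the path. Charges are IAO charges and bond orders are Wiberg bond orders in the IAO basis.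

Keep your eye on two bonds as we walk along the path, C3-C7 and C9-C7: at 25% of the stretch of the path in which the bonds change the electronic energy at B3LYP-D3(BJ)/def2-SVP in the gas phase is 40.6 kcal/mol above the minimum at the reactant end of the path, with C3-C7 at 2.32 Å (bond order 0.18), C9-C7 at 1.89 Å (0.58).

Where does the transition state lie? The transition state comes at 41% of the stretch of the path in which the bonds change. The blind forecast that the transition state would be central holds: judged by how far the bond changes have come, the transition state is central.

How high is that point? The calculation gives a barrier of 51.5 kcal/mol in electronic energy above the minimum at the reactant end of the path at B3LYP-D3(BJ)/def2-SVP in the gas phase. Beside it stands a barrier of 56.8 kcal/mol in electronic energy above the minimum at the reactant end of the path at ωB97M-V/def2-TZVP//B3LYP-D3(BJ)/def2-SVP in the gas phase. On the height, the blind forecast of 33.0 kcal/mol for the barrier in electronic energy above the minimum at the reactant end of the path at B3LYP-D3(BJ)/def2-SVP in the gas phase was 18.5 kcal/mol too low.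

Do the two bonds change together or one after the other? The blind forecast that C9-C7 would change before C3-C7 along the path has the numbers leaning its way: they put C9-C7 ahead, though not by enough on every measure for a firm call. For the two bonds taken singly, C9-C7 is half changed at 33% of the stretch of the path in which the bonds change, and C3-C7 is half changed at 49% of that stretch. The overall course of the step: the blind forecast that the path would run in one stage holds: along the path the bonds change in one stage.

Now look at C3-C7 and C9-C7 once more: at 100% of the stretch of the path in which the bonds change the electronic energy at B3LYP-D3(BJ)/def2-SVP in the gas phase is 3.2 kcal/mol above the minimum at the reactant end of the path, with C3-C7 at 1.53 Å (bond order 0.94), C9-C7 at 2.69 Å (0.03). At 100% of that stretch the path is not yet at its end: the energy there lies 29.0 kcal/mol above the minimum at the product end of the path. The step comes out with a reaction energy of -25.8 kcal/mol in electronic energy between the minima at the two ends of the path at B3LYP-D3(BJ)/def2-SVP in the gas phase.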